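Which bonds change when these two molecules react, and what barrier does the step have?

Start with the groups at the reacting atoms, as the reaction is drawn: `[CH2:8]=[N+:7]=[N-:2].COC(=O)[C:1](CO)=[CH2:5]>>COC(=O)[C@@:1]1(CO)[CH2:8][N:7]=[N:2][CH2:5]1`. In the alkene, C1 carries two substituents: an ester group, a methyl ester joined through its carbonyl carbon, and a hydroxymethyl group. Its partner in the double bond, C5, is a plain methylene end with two hydrogens and no substituent. In the other molecule, three heavy atoms stand in a row: C8 is a methylene carbon with two hydrogens, N7 is the central nitrogen with a formal positive charge, and N2 is the terminal nitrogen with a formal negative charge and no hydrogen.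

As drawn, from left to right, this step is a 1,3-dipolar cycloaddition of a diazo compound to an alkene.

All three heavy atoms of `[CH2:8]=[N+:7]=[N-:2]` take part. Of `[CH2:5]=[C:1](CO)C(=O)OC`, the two alkene carbons C1 and C5 react, and the ester and hydroxymethyl groups keep their own bonds untouched. Two bonds form. C8-C1 joins the methylene carbon of the diazo molecule to the substituted alkene carbon. N2-C5 joins the terminal nitrogen to the methylene end of the alkene. In the same step, C8-N7 drops to a single bond and C1-C5 drops to a single bond. N7 and N2 are drawn doubly bonded on both sides of the arrow. The product is a neutral five-membered ring of three carbons and two nitrogens, with the nitrogen-nitrogen double bond inside it. C1 now bears four carbon neighbours: C8, C5, the ester carbon and the hydroxymethyl carbon.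

Electronic energies in the gas phase, barriers from the separated molecules; both levels on geometries from B3LYP-D3(BJ)/def2-SVP. At B3LYP/def2-SVP this step's barrier is 13.6 kcal/mol, at B3LYP-D3(BJ)/def2-SVP 6.1 kcal/mol: a move by -7.5 kcal/mol. In its class, 633 steps computed alike, the same change comes to -8.4 kcal/mol in the median and to between -10.2 kcal/mol and -6.8 kcal/mol in eight of ten: this step lies inside that span. For a next step of this class computed alike: add the class's median to the barrier at B3LYP/def2-SVP and allow for 1.8 kcal/mol: so near the sum came to the barrier at B3LYP-D3(BJ)/def2-SVP in eight of ten or more of these steps. On this step itself 13.6 kcal/mol with the median added gives 5.2 kcal/mol, 0.9 kcal/mol from the 6.1 kcal/mol at B3LYP-D3(BJ)/def2-SVP: within that allowance.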